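Look at the two structures with me. The reactant `C=[C:2]1O[N:3]1[C:7](N)=[O:8]` has a ring of three atoms: C2, an oxygen and N3. C2 carries a methylene group outside the ring, and N3 carries a carbamoyl group whose carbon is C7 and whose oxygen is O8. The product `C=[C:2]1O[N:3]=[C:7](N)[O:8]1` has a ring of five atoms. What has to happen between them? N3-C2 breaks, C2-O8 forms, N3-C7 rises to a double bond, and C7-O8 drops to a single bond.

The forecaster pictured the carbonyl oxygen swinging in toward the ring carbon while the small ring opened. It reasoned that opening so small a ring would set energy free. It thought that the new double bond next to the amino group would add to the stability of the product. From this the forecaster concluded that the step should give off energy, and that the barrier should therefore stay on the moderate side. It expected positive character to build on the ring carbon as the nitrogen left, and it thought that the neighbouring ring oxygen would steady that. The forecaster judged the carbonyl oxygen to be well set up for its approach through the link over the carbamoyl carbon. For the two partial bonds it guessed lengths close to one another, with the breaking bond the shorter of the pair. On the place of the saddle point, the forecaster assumed a balance between the two ends of the path, that is, a central one.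

Now to what the calculation has for you, beginning with geometry. At the saddle point the reacting atoms form a ring of four atoms, C2, N3, C7 and O8. How far apart are the oxygen and its target there? The optimised structure shows a C2-O8 distance of 2.25 Å at the transition state, and the forecast of 2.10 Å for C2-O8 was 0.15 Å too short, which counts as a hit. For reference, the closed ring ends with a C2-O8 distance of 1.38 Å at the product end of the path.

And the bond that opens? It starts from an N3-C2 distance of 1.39 Å at the reactant end of the path. The saddle point has an N3-C2 distance of 1.88 Å at the transition state. Here the forecast of 1.90 Å for N3-C2 was 0.02 Å too long, which counts as a hit. The two partial bonds do, however, differ more in length than the forecaster guessed.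

Lengths tell you where the atoms are; how far has the bonding itself moved? One convention is needed for that: by bond order is meant the Wiberg bond order in the IAO basis, by charge the IAO charge, at B3LYP-D3(BJ)/def2-SVP. On this scale you find N3-C2 with a bond order of 0.40 at the transition state and C2-O8 with a bond order of 0.15. Expressed as progress, N3-C2 has made 61% of its change in bond order, while C2-O8 has made 15% of its change in bond order. What does the motion across the saddle point look like? The structure has a single imaginary frequency of 610i cm-1, and within that mode N3-C2 makes up 87% of the stretching of the two forming and breaking bonds in the imaginary mode. As an overall figure, the two forming and breaking bonds have made 38% of their change in bond order on average at the transition state. That brings you to the question of where on the path this structure sits: the blind forecast that the transition state would be central does not hold: the transition state is early.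

The energy is left. You need the convention before any value: barriers are counted from the minimum at the reactant end of the path; unless something else is named they are given in electronic energy, in the gas phase, at ωB97M-V/def2-TZVP//B3LYP-D3(BJ)/def2-SVP. Which way does the step go overall? The two minima are linked by a -20.5 kcal/mol reaction energy in electronic energy between the minima at the two ends of the path at ωB97M-V/def2-TZVP//B3LYP-D3(BJ)/def2-SVP in the gas phase. How high is the climb? Two other functionals can be asked on the same geometries. One of them yields a barrier of 40.0 kcal/mol in electronic energy above the minimum at the reactant end of the path at B3LYP-D3(BJ)/def2-SVP in the gas phase. The other yields a barrier of 42.7 kcal/mol in electronic energy above the minimum at the reactant end of the path at M06-2X/def2-TZVP//B3LYP-D3(BJ)/def2-SVP in the gas phase. At the reference level the calculation finds a barrier of 39.8 kcal/mol in electronic energy above the minimum at the reactant end of the path at ωB97M-V/def2-TZVP//B3LYP-D3(BJ)/def2-SVP in the gas phase. The blind forecast of 27.0 kcal/mol for the barrier in electronic energy above the minimum at the reactant end of the path at ωB97M-V/def2-TZVP//B3LYP-D3(BJ)/def2-SVP in the gas phase was 12.8 kcal/mol too low.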